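`[CH:8]#[N+:6][S-:1].CC[C:7](C1CC1)=[O:9]`

Study notes, one swap. The single change between the two structures is the group on C8: hydrogen in one member, cyanomethyl in the other. The two partners that carry it are `[CH:8]#[N+:6][S-:1]` and `N#CC[C:8]#[N+:6][S-:1]`, and both meet the same ketone, `CC[C:7](C1CC1)=[O:9]`, with an ethyl group and a cyclopropyl ring on C7.

Hydrogen member as drawn: `[CH:8]#[N+:6][S-:1].CC[C:7](C1CC1)=[O:9]>>CC[C@:7]1(C2CC2)[S:1][N:6]=[CH:8][O:9]1`. Cyanomethyl member as drawn: `N#CC[C:8]#[N+:6][S-:1].CC[C:7](C1CC1)=[O:9]>>CC[C@@:7]1(C2CC2)[S:1][N:6]=[C:8](CC#N)[O:9]1`.

Reading the drawings: in each partner C8 is triply bonded to N6, N6 carries the positive formal charge, and S1, bonded to N6, carries the negative one. In the ketone, C7 is double bonded to O9. Two bonds form, C8-O9 and S1-C7. O9-C7 drops to a single bond, N6-C8 drops from a triple to a double bond, and a ring closes through C7, S1, N6, C8 and O9. The varied group stands directly on C8, an atom that gains a bond. S1 is two bonds away from C8, through N6, and C7 belongs to the ketone.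

What is open: how high is the barrier with hydrogen on C8, and how high with cyanomethyl there? Does the swap touch C8-O9 alone, or S1-C7 as well? Where does each step end?

Barrier comes next. Energies are given in electronic energy at ωB97M-V/def2-TZVP//B3LYP-D3(BJ)/def2-SVP in the gas phase, unless something else is named, and a barrier is counted from the separated molecules. In the calculation, from the hydrogen member to the cyanomethyl member the barrier in electronic energy above the separated molecules at ωB97M-V/def2-TZVP//B3LYP-D3(BJ)/def2-SVP in the gas phase goes down by 5.2 kcal/mol, from 9.9 kcal/mol to 4.7 kcal/mol.

Now the two transition states. The bond orders are of Wiberg's kind, in the IAO basis, at B3LYP-D3(BJ)/def2-SVP. The group stands on C8. The bond to look at to begin with is C8-O9, then S1-C7: how long is each at the saddle point, and how far has each come in the two members? The two members are about the same in the C8-O9 distance, the S1-C7 distance, the mean share of their change in bond order that the two forming bonds have made and the synchronicity, all at the transition state.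

Inside the hydrogen member, which of the two new bonds has come further? At the transition state of the hydrogen member, C8-O9 and S1-C7 are about equally far along. And in the cyanomethyl member? At the transition state of the cyanomethyl member, C8-O9 and S1-C7 are about equally far along. Where on the path does the saddle point sit? The transition state is early in both members.

Where does each step end, with the ring closed? The reaction energy in electronic energy between the separate, relaxed molecules of the two sides at ωB97M-V/def2-TZVP//B3LYP-D3(BJ)/def2-SVP in the gas phase for the hydrogen member, -37.3 kcal/mol, is higher than that for the cyanomethyl member, -42.8 kcal/mol.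

One more look at the two members' barriers, from the calculation: the barrier in electronic energy above the separated molecules at B3LYP-D3(BJ)/def2-SVP in the gas phase for the cyanomethyl member, 2.0 kcal/mol, is lower than that for the hydrogen member, 6.9 kcal/mol.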